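In `Brc1ccc([CH2:5][OH:9])cc1.C/[CH:2]=[N:4]/C>>Brc1ccc([CH:5]=[O:9])cc1.C[CH2:2][NH:4]C`, the reacting carbon C5 of the primary alcohol `[OH:9][CH2:5]c1ccc(Br)cc1` carries a benzene ring, a hydroxyl oxygen O9 and two hydrogens, one of them named H5, while the reacting carbon C2 of the imine `C/[CH:2]=[N:4]/C` carries a methyl group and one hydrogen. As drawn, from left to right, this step is an uncatalysed transfer of two hydrogens from an alcohol to an imine. The six-membered ring of the alcohol bears a bromine on the ring carbon para to the one that holds C5. The hydroxyl oxygen O9 carries H9, which places the two hydrogens that are transferred on neighbouring atoms of the alcohol, C5 and O9. In the imine, C2 is joined to N4 by a double bond, and N4 carries a methyl group and no hydrogen. The two atoms that receive hydrogen are therefore neighbours as well. All four molecules are neutral as drawn, and none has a formal charge on any atom. On the alcohol side, H5-C5 breaks and O9-H9 breaks. On the imine side, H5-C2 forms and H9-N4 forms. Between the heavy atoms, C5-O9 rises to a double bond and C2-N4 drops to a single bond. The bromine, the ring and both methyl groups of the imine keep all their bonds. New in the products are the aldehyde group of `[O:9]=[CH:5]c1ccc(Br)cc1`, with C5 doubly bonded to O9, and the secondary amine `C[CH2:2][NH:4]C`, in which C2 has become the methylene carbon of an ethyl group and N4 bears the former H9. Geometries from B3LYP-D3(BJ)/def2-SVP; on them electronic energies in the gas phase, barriers from the separated molecules. 22.9 kcal/mol at B3LYP/def2-SVP, 16.1 kcal/mol at B3LYP-D3(BJ)/def2-SVP: this step's barrier moves by -6.8 kcal/mol between the two. Eight of ten of the 50 steps of its class computed alike show a move between -8.9 kcal/mol and -5.6 kcal/mol, with a median of -6.8 kcal/mol: this step lies inside that span. Add the class's median to a barrier at B3LYP/def2-SVP: in eight of ten or more of these steps the sum lay within 2.1 kcal/mol of the barrier at B3LYP-D3(BJ)/def2-SVP; on a next step of the class allow for as much. On this step itself 22.9 kcal/mol with the median added gives 16.1 kcal/mol, 0.0 kcal/mol from the 16.1 kcal/mol at B3LYP-D3(BJ)/def2-SVP: within that allowance; taken as it is, the barrier at B3LYP/def2-SVP misses that at B3LYP-D3(BJ)/def2-SVP by 6.8 kcal/mol; this step is one of the 50 steps counted. With the geometries unchanged, a better level, ωB97M-V/def2-TZVP, gives this step a barrier of 26.5 kcal/mol.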